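The bonds at stake carry their labels in `c1(ccc(NC(c2c(non2)[O-:6])=O)cc1)-c1cccc(c1)C(F)(F)F.C[CH2:7][Br:1]>>c1cc(C(F)(F)F)cc(-c2ccc(NC(c3nonc3[O:6][CH2:7]C)=O)cc2)c1.[Br-:1]`: O6-C7 forms and C7-Br1 breaks. As drawn, the step is a displacement of halide from an alkyl halide by an aryloxide. In the substrate, O6 bears the formal negative charge and is joined to a carbon of a five-membered ring of two nitrogens, one oxygen and two carbons; the neighbouring ring carbon carries the amide group. In the bromoethane, C7 is the methylene carbon, joined to Br1 and to a methyl group. In the products, C7 is joined to O6, and Br1 is a bromide ion with the negative charge. The drawings leave the energy open. How high is the barrier of this step? In which kind of energy is that height given, and from which zero is it counted? One saddle point can be quoted as several numbers, each of them correct.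

In this discussion, the zero is the separated molecules, with gas-phase electronic energy, except where stated. The neural network potential OrbMol v2 yielded both geometries and energies. The saddle point of this step has a 10.7 kcal/mol barrier, in electronic energy, above the separated molecules. The path was traced from a single starting conformer.

What becomes of this figure when the kind of energy changes? The calculation goes from bare electronic energy to free energy. The treatment of low modes after Grimme gives each vibration an entropy between that of a harmonic oscillator and that of a free rotor, closer to the rotor the softer the vibration, while zero-point energy and enthalpy stay harmonic. The barrier counted from the separate molecules goes up by 12.6 kcal/mol when free energy (1 atm, 298 K, low modes after Grimme) takes the place of electronic energy. The step then shows a 23.3 kcal/mol barrier, in free energy, above the separate molecules.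

From where is the barrier counted? Beside the separate molecules there is a second zero, the minimum that the two partners form with each other on the reactant side. The calculation also gives a 20.0 kcal/mol barrier, in electronic energy, above the complex of the two partners. Counting from the partners' complex instead of the separated molecules puts 9.3 kcal/mol on the electronic barrier. The companion figure is a 20.8 kcal/mol barrier, in free energy, above the partners' complex. The potential was trained to match ωB97M-V with def2-TZVPD.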